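The aryl nitrile oxide `N#Cc1cccc([C:6]#[N+:3][O-:2])c1` carries its benzene ring, with a cyano group in the meta position, on C6. C6 is drawn with a triple bond to N3, which bears a formal positive charge, and N3 is joined to O2, which bears a formal negative charge. In the alkyne `C1CC1[C:1]#[CH:7]` the cyclopropyl group stands on C1, and C7 bears only a hydrogen. The ends C6 and O2 can meet the two alkyne carbons in two ways. On the substituted carbon at oxygen path, C6-C7 and O2-C1 form, as in `N#Cc1cccc([C:6]#[N+:3][O-:2])c1.C1CC1[C:1]#[CH:7]>>N#Cc1cccc(-[c:6]2[n:3][o:2][c:1](C3CC3)[cH:7]2)c1`. Its product `N#Cc1cccc(-[c:6]2[cH:7][c:1](C3CC3)[o:2][n:3]2)c1` has the cyclopropyl group on the ring carbon next to O2. On the substituted carbon at carbon path, C6-C1 and O2-C7 form, as in `N#Cc1cccc([C:6]#[N+:3][O-:2])c1.C1CC1[C:1]#[CH:7]>>N#Cc1cccc(-[c:6]2[n:3][o:2][cH:7][c:1]2C2CC2)c1`. Its product `N#Cc1cccc(-[c:6]2[n:3][o:2][cH:7][c:1]2C2CC2)c1` has the cyclopropyl group on the ring carbon next to the aryl-bearing C6. Either way a ring of five atoms closes, made up of C6, N3, O2 and the two alkyne carbons.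

From the structures alone one would expect the largest frontier coefficients on C6 and on the bare carbon C7, which would pair these two atoms. The forecaster reasoned that the aryl ring and the cyclopropyl group would sit on adjacent forming centres on the path that joins C6 to C1, and that this would penalise that path. It reasoned that the oxygen end would be small enough to lie beside the cyclopropyl group on the other path. The forecaster thought that the cyano group would lower the orbitals of the nitrile oxide and favour C6 bonding to C7. The forecaster expected that the substituted carbon at oxygen path would have the lower barrier.

What follows is electronic energy at ωB97M-V/def2-TZVP on geometries from B3LYP-D3(BJ)/def2-SVP in the gas phase, with each barrier counted from the separated molecules, wherever nothing else is named. The blind forecast that the substituted carbon at oxygen path would have the lower barrier does not hold: the barrier in electronic energy above the separated molecules at ωB97M-V/def2-TZVP//B3LYP-D3(BJ)/def2-SVP in the gas phase on the substituted carbon at oxygen path, 14.2 kcal/mol, and that on the substituted carbon at carbon path, 15.1 kcal/mol, are about the same.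

These barriers belong to two saddle points whose geometries can be set side by side. The charges are IAO charges and the bond orders are of Wiberg's kind, in the IAO basis, at B3LYP-D3(BJ)/def2-SVP. Each saddle point holds the reacting atoms in a ring of five atoms. One optimised structure has 2.21 Å for C6-C7 and 2.47 Å for O2-C1 at the transition state of the substituted carbon at oxygen path. Its counterpart has 2.26 Å for C6-C1 and 2.27 Å for O2-C7 at the transition state of the substituted carbon at carbon path. At the transition state of the substituted carbon at carbon path, C6-C1 and O2-C7 are about equally far along. The transition state is early in both paths.

Now the two barriers directly. The barrier in electronic energy above the separated molecules at ωB97M-V/def2-TZVP//B3LYP-D3(BJ)/def2-SVP in the gas phase of the substituted carbon at carbon path and that of the substituted carbon at oxygen path lie 0.9 kcal/mol apart, which counts as about the same. The substituted carbon at oxygen path and the substituted carbon at carbon path lie too close to name a winner.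

The charges on the reacting atoms come next. At the aryl-bearing carbon, the charge on C6 at the transition state of the substituted carbon at oxygen path, 0.03 e, and that at the transition state of the substituted carbon at carbon path, 0.02 e, are about the same. The oxygen and the two alkyne carbons show -0.31 e on O2 at the transition state of the substituted carbon at oxygen path, -0.26 e on C7 and 0.02 e on C1. The same three atoms on the rival path show -0.29 e on O2 at the transition state of the substituted carbon at carbon path, -0.19 e on C7 and -0.06 e on C1.

Turning to the two isomeric products, the reaction energy in electronic energy between the separate, relaxed molecules of the two sides at ωB97M-V/def2-TZVP//B3LYP-D3(BJ)/def2-SVP in the gas phase on the substituted carbon at carbon path, -84.4 kcal/mol, is higher than that on the substituted carbon at oxygen path, -88.0 kcal/mol. For a second reading of the two barriers, the barrier in electronic energy above the separated molecules at B3LYP-D3(BJ)/def2-SVP in the gas phase on the substituted carbon at oxygen path, 9.8 kcal/mol, is lower than that on the substituted carbon at carbon path, 11.1 kcal/mol.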